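In `CO[CH2:6][C:4]1([Se@@:9](C)=[O:2])CCCCC1>>CO[CH:6]=[C:4]1CCCCC1.C[Se:9][OH:2]`, H6-O2 forms, and H6-C6 and C4-Se9 break. As drawn, from left to right, this step is a selenoxide syn elimination. The reactant `CO[CH2:6][C:4]1([Se@@:9](C)=[O:2])CCCCC1` is built on a six-membered carbon ring. Its ring carbon C4 is quaternary: beyond its two ring neighbours, it carries the selenium atom Se9 and the methylene carbon C6. C6 bears a methoxy group and two hydrogens, one of which is H6, the hydrogen that is transferred. Se9 is a stereocentre as drawn and carries a methyl group and the oxygen O2, joined to it by a drawn double bond. The reacting atoms lie along one connected chain, H6, C6, C4, Se9, O2, and H6 passes from one end of it to the other. In the alkene `CO[CH:6]=[C:4]1CCCCC1`, C6-C4 rises to a double bond that stands outside the ring; C6 now bears the methoxy group and one hydrogen, and C4 has carbon neighbours alone. In `C[Se:9][OH:2]`, Se9 bears the methyl group and a hydroxyl group made of O2 and the former H6, and its bond to oxygen is drawn single. The geometries come from B3LYP-D3(BJ)/def2-SVP; the barriers, electronic energies in the gas phase, count from the reactant at its lowest located minimum. From B3LYP/def2-SVP to B3LYP-D3(BJ)/def2-SVP this step's barrier goes from 16.8 kcal/mol to 17.4 kcal/mol: by +0.6 kcal/mol. The moves of 151 steps computed alike in its class have the median +0.8 kcal/mol; eight of ten of those steps lie between +0.1 kcal/mol and +1.9 kcal/mol: this step lies inside that span. The median move of the class, +0.8 kcal/mol, falls short of the allowance in size, so the allowance weighs more; for a next step computed alike expect the barrier at B3LYP-D3(BJ)/def2-SVP within 1.1 kcal/mol of its barrier at B3LYP/def2-SVP plus the class's median: it held in eight of ten or more of these steps. The bare distance between this step's two barriers is 0.6 kcal/mol; counting the median in, the sum is 17.6 kcal/mol, the distance 0.2 kcal/mol: within the allowance. This step is one of the 151 steps counted. With the geometries unchanged, a better level, ωB97M-V/def2-TZVP, gives this step a barrier of 25.9 kcal/mol.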